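`CC(=O)[N-:7][N+:8](C)=[CH2:5].FC(F)(F)[C:1]#[CH:3]>>CC(=O)[N:7]1[N:8](C)[CH2:5][C:1](C(F)(F)F)=[CH:3]1`

`CC(=O)[N-:7][N+:8](C)=[CH2:5].C[C:1]#[CH:3]>>CC(=O)[N:7]1[N:8](C)[CH2:5][C:1](C)=[CH:3]1`

The pair shown is made of two reactions of a single class: from left to right as drawn, a 1,3-dipolar cycloaddition of an azomethine imine to an alkyne each time.

One group tells the two apart: the trifluoromethyl member has a trifluoromethyl group on C1 where the methyl member has a methyl group. On the left-hand side of each reaction stand two molecules. One is the azomethine imine, identical in both members, an open chain in which the negatively charged N7, bearing an acetyl group, is joined to the positively charged N8, and N8 is double-bonded to the methylene carbon C5. The other is the alkyne, whose triple bond links C1 to the end carbon C3. On the right-hand side of each reaction stands one molecule, with a five-membered ring. That ring runs through N7, N8, C5, C1 and C3, and the formal charges on N7 and N8 are gone. The new bonds are C5-C1 and N7-C3. No bond is gone entirely: C5-N8 drops to a single bond, and C1-C3 drops to a double bond. The changed group stands directly on an atom whose bonds change, on both sides: on the left-hand side on C1 as an alkyne carbon, on the right-hand side on C1 as a ring carbon bonded to C5 and double-bonded to C3.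

Structures are not part of the comparison: reactants and products are those optimised at B3LYP-D3(BJ)/def2-SVP for both levels; either member's reaction energy is a difference between the separate, relaxed molecules of the two sides: right-hand side less left-hand side; gas phase and electronic energy are common to the four reaction energies; lower means more negative or less positive, and a lower member is named only where the two differ by more than 1.0 kcal/mol.

At B3LYP-D3(BJ)/def2-SVP the reaction energy of the trifluoromethyl member is -73.2 kcal/mol and that of the methyl member -63.5 kcal/mol: a difference of 9.7 kcal/mol, and the trifluoromethyl member lies lower.

For the reaction energy at ωB97M-V/def2-TZVP the calculation returns -71.5 kcal/mol for the trifluoromethyl member and -61.9 kcal/mol for the methyl member, so that the trifluoromethyl member lies 9.6 kcal/mol lower.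

The difference, the methyl member's reaction energy less the trifluoromethyl member's, is what a formal exchange would cost or give: the methyl member's reaction forwards together with the trifluoromethyl member's backwards.

The step from B3LYP-D3(BJ)/def2-SVP to ωB97M-V/def2-TZVP changes the reaction energy of the trifluoromethyl member by +1.7 kcal/mol and that of the methyl member by +1.6 kcal/mol: the difference goes from +9.7 kcal/mol to +9.6 kcal/mol, a change of 0.1 kcal/mol.

The count for this class covers 79 pairs built from 92 reactions: the median shift of a reaction energy is 1.5 kcal/mol in size, the median change of a difference 0.5 kcal/mol; eight in ten differences change by 1.0 kcal/mol or less; for the 55 pairs that can be ranked at B3LYP-D3(BJ)/def2-SVP, the ranking at ωB97M-V/def2-TZVP is the same in 55, reversed in none and too close to call in none; this pair is part of that count.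

For one more pair from the class, take the difference at ωB97M-V/def2-TZVP to be its value at B3LYP-D3(BJ)/def2-SVP: within 1.0 kcal/mol of that value eight times out of ten; the ranking is kept in 55 of 55 ranked pairs; single reaction energies are shifted at least twice as much, 1.5 kcal/mol against 0.5 kcal/mol in the median; what is measured is the change of level, not the error of either level.

This pair's own difference changes by 0.1 kcal/mol between the two settings, within the rule's 1.0 kcal/mol; the trifluoromethyl member stays the lower member, at B3LYP-D3(BJ)/def2-SVP and at ωB97M-V/def2-TZVP.

How often such an estimate holds was counted on some computed cases of the class; for further cases it may hold less often.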